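Here is the reaction on the board today: `c1([C@@H]2NC(N(S(=O)(=O)c3cc4CCN(c4cc3)C(=O)c3c[c:4](nc(c3)Cl)[Cl:7])C2)=O)ccccc1.c1c[n-:1]nc1>>C1Cc2c(N1C(c1c[c:4](nc(Cl)c1)-[n:1]1cccn1)=O)ccc(S(=O)(=O)N1C[C@@H](NC1=O)c1ccccc1)c2.[Cl-:7]`.

The forecaster reasoned that the ring nitrogen beside C4 should take up negative charge as the nucleophile adds. What about the amide carbonyl? The forecaster judged that it should help by induction alone, and that the second chlorine should withdraw by induction too. The forecaster concluded that the ring should be moderately activated. And the two leaving and entering groups? The forecaster thought the pyrazolide a modest nucleophile and chloride a fair leaving group.

How high should the barrier be, then? The forecaster argued that a bare anion should have a lower intrinsic barrier. Against that, the forecaster reasoned that the two partners should begin strongly bound to each other, and that some of this binding would have to be given up at the saddle point. From these two pulls the forecaster inferred a figure for the barrier.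

What should you picture for the bonds? The forecaster pictured a concerted step with no deep intermediate. C4-N1 should be well advanced at the saddle point, and it should stay longer than in the product. The forecaster reasoned that chloride departure should have begun in that step, so C4-Cl7 should be stretched beyond its length in the reactant.

Now to the calculation. The step is an attack by an anionic nucleophile on a halogen-bearing aromatic carbon.

Both energies and geometries come from the neural network potential OrbMol v2.

Keep one convention in mind: counting starts at the partners' complex, in gas-phase electronic energy, unless noted.

How high is the climb? This step comes with a barrier that comes to 12.2 kcal/mol. The blind guess of 13.0 kcal/mol for the barrier lay 0.8 kcal/mol too high. Across the whole step you find a reaction energy of -38.0 kcal/mol between the path's two minima, with the products still together as one complex. The barrier comes from a single initial conformer.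

Turn now to the geometry. GFN2-xTB provided both the charges and the Wiberg bond orders. What do the two changing bonds look like at the transition state? You see a bond order of 0.41 for C4-N1 at the saddle, beside a bond order of 0.92 for C4-Cl7.

Next come the lengths, and you should read two pictures side by side each time. Take C4-N1. The optimised structures have a C4-N1 distance of 1.41 Å at the product end of the path and C4-N1 measuring 1.96 Å at the saddle. The forecast of 1.85 Å for C4-N1 lay 0.11 Å too short.

And C4-Cl7? Here you read C4-Cl7 measuring 1.73 Å at the path's start and C4-Cl7 measuring 1.78 Å in the transition state. The forecast of 2.10 Å for C4-Cl7 was 0.32 Å too long. The potential mimics ωB97M-V with def2-TZVPD. To match DFT on steps of this kind, the energy of the saddle point was lowered by three tenths of a kcal/mol.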